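`F/[CH:2]=[CH:6]/[CH:1]=[CH2:9].C1CC1[CH:4]=[O:8]`

The bonds change in a ring of six atoms at the transition state: C2, C6, C1 and C9 of the diene, then O8 and C4 of the aldehyde, and back to C2. The approach is endo.

The diene is `[CH2:9]=[CH:1]/[CH:6]=[CH:2]/F`, an open chain of four carbons with its double bonds between C2 and C6 and between C1 and C9. Fluorine sits on C2, at one end of the chain. The other end, C9, is an unsubstituted methylene end. The inner carbons, C6 and C1, carry one hydrogen each.

The partner is the aldehyde `[O:8]=[CH:4]C1CC1`. C4 is its carbonyl carbon and O8 its oxygen. C4 carries one hydrogen and a cyclopropyl group, so the fluorine and the cyclopropyl group both stand on atoms that react.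

The fluorine-bearing end of the diene meets the carbonyl carbon, and C2-C4 forms, a new carbon-carbon bond. The methylene end meets the oxygen, and C9-O8 forms. Around the ring, C4-O8 drops to a single bond, as do C2-C6 and C1-C9, while C6-C1 rises to a double bond.

The product is `F[C@@H:2]1[CH:6]=[CH:1][CH2:9][O:8][C@@H:4]1C1CC1`, a six-membered ring of five carbons and one oxygen. Going round it: O8 is bonded to the methylene carbon C9, C9 to C1, C1 to C6 through the one remaining double bond, C6 to C2, C2 to C4, and C4 back to O8. The fluorine ends up on C2, next to the ring double bond. The cyclopropyl group ends up on C4, next to the ring oxygen, with its three-membered ring unchanged. These two groups now stand on neighbouring ring carbons, and C2 and C4 are both stereocentres as drawn.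

For this reaction's class there is a card, counted over 33 reactions that we computed ourselves; as drawn, each is a hetero-Diels-Alder reaction of a diene with a heterodienophile, and each has a path that joins its two ends; all of them are computed here along the path that takes the endo approach, and pair butadiene or a 1-substituted open-chain diene with an aliphatic aldehyde. Energies are electronic energies at ωB97M-V/def2-TZVP//B3LYP-D3(BJ)/def2-SVP in the gas phase; a barrier counts from the separated molecules. Eight of ten barriers of the card lie between 22.6 kcal/mol and 29.4 kcal/mol; the median is 26.2 kcal/mol. With each member left out in turn, the median of the others misses its barrier by 2.4 kcal/mol on the mean and comes within two kcal/mol for 55% of them. The card's estimate for this reaction, made without it, comes to 26.1 kcal/mol. Calculated, the barrier is 29.4 kcal/mol. That lies at the upper edge of the span of the card's middle eight tenths. At 3.3 kcal/mol too low, the estimate's miss is larger than the card's mean error of 2.4 kcal/mol. At the saddle point, for C2-C4 the card's middle eight tenths run from 1.99 Å to 2.15 Å, the card's estimate is 2.06 Å, the calculated length 2.05 Å; for C9-O8 the card's middle eight tenths run from 1.87 Å to 2.05 Å, the card's estimate is 1.97 Å, the calculated length 1.98 Å. Judged by how far the bond changes have come, the transition state is central.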